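`COc1cccc(/[CH:8]=[CH:7]\[CH2:4][O:9][C:6]#[N:1])c1>>COc1cccc([C@@H:8]([CH:7]=[CH2:4])[N:1]=[C:6]=[O:9])c1`

`C1CCC(/[CH:8]=[CH:7]\[CH2:4][O:9][C:6]#[N:1])C1>>C1CCC([C@@H:8]([N:1]=[C:6]=[O:9])[CH:7]=[CH2:4])C1`

The two reactions drawn here belong to one class: read from left to right, each is a [3,3]-sigmatropic rearrangement of an allylic cyanate or thiocyanate to an isocyanate or isothiocyanate.

The 3-methoxyphenyl member and the cyclopentyl member share one reacting chain: a cyano group, with C6 triple-bonded to N1, sits on O9; O9 is bonded to the methylene carbon C4; and C4 is joined to C7, which is double-bonded to C8. This double bond is drawn cis, with C4 and the varied group on the same side. The six atoms N1, C6, O9, C4, C7 and C8 run in one chain. In both members, N1-C8 forms between the ends of this chain, and O9-C4 breaks at its middle. In the same step, C6-O9 rises to a double bond, C4-C7 rises to a double bond and C7-C8 drops to a single bond. N1-C6 is drawn triple in the reactant and double in the product. The one group that differs stands directly on C8, an atom that gains a bond. In the 3-methoxyphenyl member it is a benzene ring with a methoxy group meta to the ring carbon bonded to C8; in the cyclopentyl member it is a saturated five-membered carbon ring. Each product is an isocyanate in which the stereocentre C8 bears that group, one hydrogen, N1 and a vinyl group made of C7 and the methylene end C4.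

The energies at both levels rest on the geometries optimised at B3LYP-D3(BJ)/def2-SVP; all barriers here are electronic energies in the gas phase; the zero of both barriers is the reactant at its lowest located minimum; at 1.0 kcal/mol or less a gap counts as too close to call. At B3LYP-D3(BJ)/def2-SVP one finds a barrier of 16.8 kcal/mol for the 3-methoxyphenyl member and of 15.0 kcal/mol for the cyclopentyl member; the gap is 1.8 kcal/mol, and the lower barrier is the cyclopentyl member's. The 3-methoxyphenyl member's barrier stands at 21.2 kcal/mol and the cyclopentyl member's at 19.0 kcal/mol at ωB97M-V/def2-TZVP; the gap is 2.2 kcal/mol, and the lower barrier is the cyclopentyl member's. The 3-methoxyphenyl member's barrier moves by +4.4 kcal/mol from B3LYP-D3(BJ)/def2-SVP to ωB97M-V/def2-TZVP, the cyclopentyl member's by +4.0 kcal/mol; the gap between the two, counted as the cyclopentyl member's barrier less the 3-methoxyphenyl member's, changes from -1.8 kcal/mol to -2.2 kcal/mol, by 0.4 kcal/mol. For the 206 pairs counted in this class, which 148 reactions make up, 5.0 kcal/mol is the median size of a barrier's move and 0.7 kcal/mol that of a gap's; eight of ten gaps move by 1.5 kcal/mol or less; where the gap is called at B3LYP-D3(BJ)/def2-SVP, in 141 pairs, the order holds at ωB97M-V/def2-TZVP in 126, turns in none and is too close to call in 15; this pair is among those counted. When a further pair of the class is taken up, what the gap is at B3LYP-D3(BJ)/def2-SVP serves as the estimate at ωB97M-V/def2-TZVP, and eight of ten stay within 1.5 kcal/mol of that; a barrier by itself moves by 5.0 kcal/mol in the median, at least twice as far as a gap (0.7 kcal/mol); these numbers are on the change of level alone, not on how true either level is. Worked on this pair: a move of 0.4 kcal/mol, within the allowance of 1.5 kcal/mol; the cyclopentyl member has the lower barrier at B3LYP-D3(BJ)/def2-SVP and at ωB97M-V/def2-TZVP alike: the order holds.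

How often such an estimate holds was counted on some computed cases of the class; for further cases it may hold less often.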